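Student: In this step, which bonds change, and how far does the barrier depend on the kind of calculation?

Tutor: Read the groups on the reacting atoms straight off the reaction as drawn, `CCC(=O)[C@H:6]([C:8]#[CH:9])[O:2][S:3]C>>CCC(=O)[CH:6]=[C:8]=[CH:9][S@:3](C)=[O:2]`. As drawn, from left to right, this step is a [2,3]-sigmatropic rearrangement of a propargylic sulfenate to an allenyl sulfoxide. In the reactant, the stereocentre C6 carries a hydrogen, a ketone carbonyl carbon, the alkyne carbon C8 and the oxygen O2. The carbonyl carbon bears an ethyl group at its other side. The alkyne runs from C8, which has no hydrogen, to the terminal carbon C9, which has one. O2 is joined to S3, and S3 bears a methyl group. Three atoms stand between C9 and S3 along the chain: C8, C6 and O2. The ketone and the ethyl group keep all their bonds in this step, and the methyl group stays on S3.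

Five atoms react: C6, C8, C9, O2 and S3. At the saddle point they form a ring of five atoms. The bond C9-S3 forms, joining the alkyne end to sulfur. C6-O2 breaks, parting the oxygen from carbon. C8-C6 rises to a double bond, O2-S3 rises to a double bond, and C9-C8 drops from a triple to a double bond.

What is new in the product, `CCC(=O)[CH:6]=[C:8]=[CH:9][S@:3](C)=[O:2]`, is a run of two double bonds across C6, C8 and C9, with C8 bearing no other group. C6 now bears its hydrogen and the ketone, and it has ceased to be a stereocentre. C9 bears its hydrogen and S3. S3 bears the methyl group, C9 and the doubly bonded O2, and it is a stereocentre as drawn.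

Electronic energies in the gas phase, barriers from the reactant at its lowest located minimum; both levels on geometries from B3LYP-D3(BJ)/def2-SVP. Between B3LYP-D3(BJ)/def2-SVP and ωB97M-V/def2-TZVP this step's barrier moves by +5.2 kcal/mol: from 17.1 kcal/mol to 22.3 kcal/mol. The 65 steps of its class computed alike show +1.4 kcal/mol in the median for that change, eight of ten between 0.0 kcal/mol and +2.8 kcal/mol: this step lies over the upper end of that span. Add the class's median to a barrier at B3LYP-D3(BJ)/def2-SVP: in eight of ten or more of these steps the sum lay within 1.4 kcal/mol of the barrier at ωB97M-V/def2-TZVP; on a next step of the class allow for as much. For this step the sum is 18.5 kcal/mol and the barrier at ωB97M-V/def2-TZVP 22.3 kcal/mol: 3.8 kcal/mol apart, outside the allowance; without the median added the miss is 5.2 kcal/mol; this step is itself among the 65 steps counted.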